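Student: When the ethyl group of `C=C=[N+]([O-])CC` shifts from nitrogen to the neighbouring carbon, what does the saddle point look like, and how high is the barrier?

Tutor: Let me answer by way of a forecaster who saw only the drawn structures. The forecaster pictured the ethyl carbon as a bridge between the nitrogen and the cumulated carbon, in a three-membered arrangement. It reasoned that the migrating group would carry its bonding pair along and that the receiving carbon should offer an orbital to accept it. The forecaster argued that the shift could be made without large twisting. It thought that the product should be the more stable side, since a charge-separated cumulene would give way to a neutral nitroso alkene. The forecaster concluded that the barrier should be real but not enormous, and it reasoned that an alkyl shift from a nitrogen without an assisting lone pair would never be cheap. For the geometry, the forecaster expected the bridging carbon to sit in a balanced position between its two partners. The new carbon-carbon contact should be long, and the carbon-nitrogen bond should be stretched somewhat beyond its normal length. The forecaster judged that the transition state would be central.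

Now read the structures for yourself. The labelled reaction is `C=[C:9]=[N+:2]([O-:6])[CH2:7]C>>C=[C:9]([N:2]=[O:6])[CH2:7]C`. In the reactant, N2 bears the oxide oxygen O6 and the methylene carbon C7 of the ethyl group, and it is drawn with a double bond to C9. In the product, C7 is attached to C9, and N2 and O6 make up a nitroso group on that same carbon. So C7-N2 breaks and C7-C9 forms. The three reacting atoms C7, N2 and C9 make a ring of three at the transition state.

What does that ring look like? The calculation gives lengths of 2.01 Å for C7-N2 and 2.11 Å for C7-C9 at the transition state. To speak of how much bonding is left in those contacts we need a convention: the bond orders are of Wiberg's kind, in the IAO basis and the charges are IAO charges, at B3LYP-D3(BJ)/def2-SVP on the data set's geometries. The calculation then gives a bond order of 0.36 for C7-N2 at the transition state and a bond order of 0.34 for C7-C9. On the share of change each has made: C7-N2 has made 62% of its change in bond order, and C7-C9 has made 34% of its change in bond order. At the transition state, C7-N2 is further along than C7-C9. On the pair as a whole: the two forming and breaking bonds have made 48% of their change in bond order on average at the transition state. The other two bonds of the nitrogen can be read in the same picture, where the calculation gives a bond order of 1.47 for N2-O6 and a bond order of 1.50 for C9-N2. On the three ring atoms it finds a charge of -0.16 e on C7, a charge of 0.14 e on N2 and a charge of 0.12 e on C9.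

Your second question was about energy, and that needs a convention too: unless something else is named, an energy here is an electronic energy at B3LYP-D3/TZVP in the gas phase, and a barrier is counted from the reactant as the data set optimised it on its own. The RGD1 data set reports no path followed from this saddle point at a DFT level; it assigned the saddle point to this reaction with a trained classifier; the energies, at B3LYP-D3/TZVP, are the set's own, and the bond orders and charges are ours, at B3LYP-D3(BJ)/def2-SVP on the set's geometries. The data set lists this step in the opposite direction: the side told here as the reactant is the one that it lists as the product, and the barrier told here is counted from the data set's own energies of the saddle point and of that side.

For the shift of the ethyl group the calculation gives a 45.8 kcal/mol barrier in electronic energy at B3LYP-D3/TZVP in the gas phase (above the reactant as the data set optimised it on its own). Between the two sides it gives a reaction energy in electronic energy at B3LYP-D3/TZVP in the gas phase (between the molecules of the two sides, each as the data set optimised it on its own) that comes to -21.9 kcal/mol. For the way back it gives a 67.7 kcal/mol reverse barrier in electronic energy at B3LYP-D3/TZVP in the gas phase (above the product as the data set optimised it on its own).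

That leaves the verdicts, item by item. On the breaking bond: the blind forecast of 1.92 Å for C7-N2 at the transition state came out 0.09 Å too short, which counts as a hit. On the forming bond: the forecast of 2.05 Å for C7-C9 came out 0.06 Å too short, which counts as a hit. On the position of the saddle point: the blind forecast that the transition state would be central holds: the saddle point is central. On the barrier: the blind forecast of 32.0 kcal/mol for the barrier in electronic energy at B3LYP-D3/TZVP in the gas phase (above the reactant as the data set optimised it on its own) came out 13.8 kcal/mol too low.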